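`CN(C)C(=O)C[C:9](C)([CH3:5])[Se@:3](C)=[O:8]>>CN(C)C(=O)C[C:9](C)=[CH2:5].C[Se:3][OH:8]`

`C[Se@:3](=[O:8])[C:9](C)(Cc1c(F)c(F)c(F)c(F)c1F)[CH3:5]>>C[Se:3][OH:8].C[C:9](Cc1c(F)c(F)c(F)c(F)c1F)=[CH2:5]`

One class holds both reactions shown: taken from left to right as drawn, either one is a selenoxide syn elimination.

One group separates the two structures: a dimethylcarbamoyl group in the dimethylcarbamoyl member stands where a pentafluorophenyl group stands in the pentafluorophenyl member. The left-hand side of each reaction holds one molecule, a selenoxide. In it, Se3 carries a methyl group, the oxygen O8 and the carbon C9. C9 carries a methyl group, the methyl carbon C5 with its hydrogen H5, and a methylene carbon that leads to the varied group. The right-hand side of each reaction holds two molecules. One is the same small selenium compound in both members, with a methyl group on Se3, and with O8 on Se3 and the former H5 on O8. The other is an alkene, whose double bond joins C5 and C9. Both members change in the same way. The bond H5-O8 forms. The bonds H5-C5 and C9-Se3 break. C5-C9 rises to a double bond, and Se3-O8 drops to a single bond. The varied group stands on none of the named atoms and on no atom next to H5, O8 or Se3. It sits further off, on the methylene carbon attached to C9. In the dimethylcarbamoyl member that methylene carbon bears the carbonyl carbon of the group; in the pentafluorophenyl member it bears a carbon of the ring. On the right-hand side the group has the same place, on the methylene carbon attached to C9 of the alkene.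

Both reaction energies are defined alike: the difference between the separate, relaxed molecules of the two sides, with the left-hand side subtracted; only the level changes; the reaction energies stay electronic and in the gas phase; the structures of reactants and products were optimised once, at B3LYP-D3(BJ)/def2-SVP, and both levels use them; lower means more negative or less positive, and a lower member is named only where the two differ by more than 1.0 kcal/mol.

The reaction energies at B3LYP-D3(BJ)/def2-SVP are 4.9 kcal/mol (the dimethylcarbamoyl member) and 4.2 kcal/mol (the pentafluorophenyl member): too close to call, the difference being 0.7 kcal/mol.

The dimethylcarbamoyl member's reaction energy at ωB97M-V/def2-TZVP amounts to 4.2 kcal/mol, the pentafluorophenyl member's to 2.0 kcal/mol; the difference comes to 2.2 kcal/mol, and the lower value belongs to the pentafluorophenyl member.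

The difference, the pentafluorophenyl member's reaction energy less the dimethylcarbamoyl member's, is itself a reaction energy: that of a formal exchange, the pentafluorophenyl member's reaction run forwards and the dimethylcarbamoyl member's run backwards.

The dimethylcarbamoyl member's reaction energy shifts by -0.7 kcal/mol between B3LYP-D3(BJ)/def2-SVP and ωB97M-V/def2-TZVP; the pentafluorophenyl member's shifts by -2.2 kcal/mol; the difference between the two changes by 1.5 kcal/mol, from -0.7 kcal/mol to -2.2 kcal/mol.

From 78 reactions of this class 75 pairs were formed and counted: this change of level shifts a reaction energy by 0.6 kcal/mol and the difference within a pair by 0.7 kcal/mol, median sizes; in eight pairs out of ten the difference changes by at most 1.4 kcal/mol; a lower member can be named at B3LYP-D3(BJ)/def2-SVP in 54 pairs: at ωB97M-V/def2-TZVP the same member is lower in 41, the other in none, and the call is too close in 13; this pair is one of the pairs counted for the class.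

On a further pair from this class, carry the difference at B3LYP-D3(BJ)/def2-SVP over unchanged; eight times out of ten the difference at ωB97M-V/def2-TZVP lies within 1.4 kcal/mol of that; the ranking is kept in 41 of 54 ranked pairs; here the difference is no steadier than a single reaction energy, whose median shift is 0.6 kcal/mol against 0.7 kcal/mol; whether either level is right in itself, these counts do not say.

The rule, applied to this pair, misses by 1.5 kcal/mol, outside the 1.4 kcal/mol allowed; no ranking can be given at B3LYP-D3(BJ)/def2-SVP; at ωB97M-V/def2-TZVP the pentafluorophenyl member is the lower.

How often such an estimate holds was counted on some computed cases of the class; for further cases it may hold less often.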